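What happens at the bonds when the fluorophenyl nitrile oxide adds to the alkene of the substrate, and how high does the barrier lie?

Let us read the drawing before anything else: `n1cnc2n([C@H]3CC[C@H](CC3)NC([CH:5]=[CH2:6])=O)cc(c2c1N)-c1sc2c(c1)cc(cc2OC)C.c1c(ccc([C:3]#[N+:1][O-:8])c1)F>>c1c(F)ccc(c1)[C:3]1=[N:1][O:8][C@@H:5]([CH2:6]1)C(=O)N[C@H]1CC[C@@H](n2cc(-c3cc4c(c(OC)cc(c4)C)s3)c3c2ncnc3N)CC1`. On the substrate, C5 carries one hydrogen and the amide carbonyl, and C6 is the terminal methylene. The amide nitrogen joins a cyclohexane ring, and that ring also bears a fused ring system with an amino group on it. On the nitrile oxide, C3 carries the fluorophenyl ring and is triply bonded to N1, which has a formal positive charge. N1 carries O8, which has a formal negative charge.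

This is a cycloaddition of a nitrile oxide to a terminal alkene.

Now compare the two sides. C6-C3 forms and C5-O8 forms, C6-C5 turns into a single bond, and C3-N1 drops to a double bond. In the product, C5 carries O8 beside the amide carbonyl, C6 is a methylene between C5 and C3, and C3 keeps the fluorophenyl ring. The product's new ring has five atoms, and its nitrogen and oxygen are neighbours.

That leaves some open questions. How far apart are C6 and C3, and C5 and O8, at the saddle point? How much bonding does each pair show there? Which partner gives electrons? What is the barrier, and where does the step finish? The origin of the energies and structures is OrbMol v2, which is a neural network potential. The potential aims to copy ωB97M-V with def2-TZVPD. A small network trained on like steps at the potential's target DFT level corrected geometries and energies alike.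

Take the distances. The optimised transition state has C6-C3 measuring 2.13 Å and C5-O8 at 2.30 Å. Beside these stand C6-C3 at 1.51 Å at the end of the path and C5-O8 at 1.44 Å in the path's last minimum.

Next, the bonding. For these numbers, GFN2-xTB supplied charges and Wiberg bond orders. The new bonds appear as C6-C3 with a bond order of 0.28 at the saddle point and C5-O8 with a bond order of 0.18. The transition state also has C6-C5 with a bond order of 1.65, C3-N1 with a bond order of 2.07 and N1-O8 with a bond order of 1.38.

And the electrons? In the calculation, the substrate has given up electron density at the saddle point, and the fluorophenyl nitrile oxide has taken up electron density at the saddle point.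

That brings us to your question about height.

For the energies, the zero is the isolated molecules, with gas-phase electronic energy.

The calculation gives this step a barrier that comes to 11.0 kcal/mol. Its balance overall comes to a -53.4 kcal/mol reaction energy between the separated, relaxed molecules of both sides. The barrier is that of a single initial conformer.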